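The one bond to be broken in `C[C@@:2]1(Br)[CH:1]=[CH:3][S:4]1>>C/[C:2](Br)=[CH:1]\[CH:3]=[S:4]` is S4-C2, and no bond is made between atoms that stand apart in the reactant. The step drawn here, read from left to right, is a four-electron ring opening of a 2H-thiete. The reactant is a four-membered ring of one sulfur and three carbons. C2, a stereocentre as drawn, is the saturated ring carbon and bears a methyl group and a bromine atom. C1 and C3 each carry one hydrogen and share the ring's double bond, and S4 closes the ring between C3 and C2. The product is an open chain: C1-C2 rises to a double bond, C3-C1 drops to a single bond, and S4-C3 rises to a double bond. C2 is now an alkene carbon, and S4 is a terminal thiocarbonyl sulfur bound to C3 alone. On geometries from B3LYP-D3(BJ)/def2-SVP throughout: electronic energies in the gas phase, with barriers from the reactant at its lowest located minimum. From B3LYP-D3(BJ)/def2-SVP to ωB97M-V/def2-TZVP this step's barrier goes from 20.2 kcal/mol to 27.9 kcal/mol: by +7.7 kcal/mol. In its class the 106 steps computed alike have a median move of +6.3 kcal/mol; eight of ten are found in the span from +5.5 kcal/mol to +7.8 kcal/mol: this step lies inside that span. What carries over to a next step computed alike is the barrier at B3LYP-D3(BJ)/def2-SVP plus the class's median, with an allowance of 1.5 kcal/mol, as an estimate of the barrier at ωB97M-V/def2-TZVP: among the steps counted the allowance covered eight of ten or more. The bare distance between this step's two barriers is 7.7 kcal/mol; the sum with the median, 26.5 kcal/mol, is 1.4 kcal/mol off, within the allowance. This step is itself among the 106 steps counted.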